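Ethyl member: `[cH:2]1[cH:3][cH:7][n:9][n:10][cH:1]1.CC/[CH:5]=[CH:8]/[N+](=O)[O-]>>CC[C@@H:5]1[C@H:7]2[CH:3]=[CH:2][C@H:1]([N:10]=[N:9]2)[C@H:8]1[N+](=O)[O-]`

Methoxy member: `[cH:2]1[cH:3][cH:7][n:9][n:10][cH:1]1.CO/[CH:5]=[CH:8]/[N+](=O)[O-]>>CO[C@H:5]1[C@@H:7]2[CH:3]=[CH:2][C@@H:1]([N:10]=[N:9]2)[C@@H:8]1[N+](=O)[O-]`

The pair shown is made of two reactions of a single class: each time, from left to right as drawn, a Diels-Alder reaction of an azine with an alkene or allene.

The single change: C5 carries an ethyl group in the ethyl member and a methoxy group in the methoxy member. On the left-hand side of each reaction stand two molecules. One is the six-membered ring with C1, C2, C3, C7, N9 and N10 as its atoms, the two nitrogens adjacent. The other is an open-chain alkene with its double bond between C5 and C8 and a nitro group on C8. On the right-hand side stands one bicyclic molecule, with C1 and C7 as its bridgeheads. For both members, C7-C5 forms and C1-C8 forms, and each is a new bond. C5-C8 drops to a single bond. In the old ring, C7-N9, N10-C1, C3-C7 and C2-C1 each drop to a single bond, while N9-N10 and C2-C3 each rise to a double bond. No pair of atoms loses its link outright. The changed group sits directly on C5, an atom whose bonds change, on both sides. On the left C5 is an alkene carbon. On the right it is a ring carbon bonded to C7 and C8. The ethyl group is attached through carbon, the methoxy group through oxygen.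

What is compared throughout is the reaction energy at B3LYP-D3(BJ)/def2-SVP in the gas phase; for both members the reaction energy is taken between the separate, relaxed molecules of the two sides, right-hand side less left-hand side; lower means further towards the negative; at 1.0 kcal/mol or less apart, two reaction energies are too close to call; structures are not part of the comparison: reactants and products are those of B3LYP-D3(BJ)/def2-SVP, and so are the harmonic frequencies; the conditions behind a free energy are an ideal gas at 1 atm for each molecule, and 298.15 K; a product that is one molecule has less free motion than the two reactants had, and only the free energy counts that loss of entropy.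

In electronic energy, -7.7 kcal/mol is computed as the reaction energy of the ethyl member, -1.1 kcal/mol as that of the methoxy member: a difference of 6.6 kcal/mol, and the ethyl member lies lower.

In free energy the ethyl member shows a reaction energy of 9.2 kcal/mol, the methoxy member one of 14.4 kcal/mol; the ethyl member's reaction energy is the lower of the two, by 5.2 kcal/mol.

Run the methoxy member's reaction forwards and the ethyl member's backwards, on paper: the energy of that exchange is the methoxy member's reaction energy less the ethyl member's.

The shifts from electronic energy to free energy are +16.9 kcal/mol (the ethyl member) and +15.5 kcal/mol (the methoxy member); the difference between the two changes by 1.4 kcal/mol, from +6.6 kcal/mol to +5.2 kcal/mol.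

The count for this class covers 319 pairs built from 277 reactions: 0.6 kcal/mol is the median size of a difference's change, 18.9 kcal/mol that of a reaction energy's shift; in eight pairs out of ten the change is 1.1 kcal/mol or less; a lower member can be named in electronic energy in 233 pairs: in free energy the same member is lower in 213, the other in none, and the call is too close in 20; this pair is one of the pairs counted for the class.

For a pair of the class that was not counted, the difference in electronic energy serves as the estimate in free energy, to within 1.1 kcal/mol eight times out of ten; in 213 of the 233 ranked pairs the lower member stays the same; single reaction energies are shifted at least twice as much, 18.9 kcal/mol against 0.6 kcal/mol in the median; the counts compare one setting with the other and give no verdict on the harmonic treatment.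

This pair: a change of 1.4 kcal/mol in the difference, outside the 1.1 kcal/mol that covers eight pairs in ten; and the ethyl member keeps the lower reaction energy from electronic energy to free energy.

How often such an estimate holds was counted on some computed cases of the class; for further cases it may hold less often.

B3LYP-D3(BJ)/def2-SVP puts the electronic reaction energies too high: on the same geometries ωB97M-V/def2-TZVP gives -12.2 kcal/mol for the ethyl member and -7.0 kcal/mol for the methoxy member.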